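Two bonds have to be made and one broken in `C[C-:5]=[NH2+:6].C#C[CH:9](C)O>>C#C[C:9](C)(O)[CH:5](C)[NH2:6]`: C5-H9 forms, C9-C5 forms, and C9-H9 breaks. The steps of its class are taken from two public data sets and computed anew: those in which the same pattern of bonds between the same elements forms, breaks and changes in order.

One partner, `C[C-:5]=[NH2+:6]`, is a species of two carbon atoms and one nitrogen atom. C5 is drawn with a formal negative charge; it carries a methyl group and a double bond to N6, and no hydrogen atom. N6 is drawn with a formal positive charge and carries two hydrogen atoms. The two charges cancel, so the species as a whole is neutral. The other partner, `C#C[CH:9](C)O`, is a secondary alcohol with no formal charge anywhere. Its reacting carbon, C9, carries four substituents: H9, a methyl group, a hydroxyl group and an ethynyl group.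

C5 is the atom common to the two bonds that form, and C9 is common to the bond that breaks and to C9-C5. H9 thus passes from one carbon atom to the other, while C9 gains C5 as its new partner. In the same step C5-N6 drops to a single bond, and both formal charges are lost. The triple bond and the oxygen atom are spectators as drawn. What is new in the product, `C#C[C:9](C)(O)[CH:5](C)[NH2:6]`, is the carbon-carbon bond between C9 and C5: C9 now bears the ethynyl, methyl and hydroxyl groups and C5, and C5 bears the former H9, a methyl group, an amino group at N6, and C9. At the saddle point C5, H9 and C9 form a three-membered ring of reacting atoms, and C5-N6 lies outside it.

Gas phase, electronic energies, barriers from the separated molecules; the geometries come from B3LYP-D3(BJ)/def2-SVP. The barrier of this step: 12.1 kcal/mol at B3LYP/def2-SVP; 5.9 kcal/mol at B3LYP-D3(BJ)/def2-SVP; the move, -6.2 kcal/mol. Eight of ten of the 48 steps of its class computed alike show a move between -6.2 kcal/mol and -3.6 kcal/mol, with a median of -4.5 kcal/mol: this step lies at the lower edge of that span. What to allow for on a next step of this class computed alike: 1.7 kcal/mol around the barrier at B3LYP/def2-SVP with the class's median added, as in eight of ten or more of these steps. For this step too the sum came within the allowance: 7.6 kcal/mol, 1.7 kcal/mol from its barrier at B3LYP-D3(BJ)/def2-SVP; with nothing added the two barriers lie 6.2 kcal/mol apart; this step is one of the 48 steps counted.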